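Which bonds have to be made and broken in the step `COC(=O)[C@@:8]12[C@](C)(C=O)C[C@@H:1]([CH:4]=[N:7]1)[N:6]=[N:9]2>>COC(=O)[C:8]1=[N:7][CH:4]=[CH:1]C[C@@]1(C)C=O.[N:6]#[N:9]`, and what barrier does it have?

As drawn, from left to right, this step is a retro-Diels-Alder loss of dinitrogen from the bicyclic adduct of an azine and an alkene.

The two bonds that must break are C8-N9 and N6-C1; every other change is a change of order between atoms already bonded. In the reactant `COC(=O)[C@:8]12[N:7]=[CH:4][C@H:1](C[C@@]1(C)C=O)[N:6]=[N:9]2`, C8 and C1 are the bridgeheads of a bicycle in which every ring has six atoms. C8 bears the methyl ester group, N7 and N9, and its fourth bond goes to a quaternary carbon carrying a methyl and a formyl group. C1 bears one hydrogen, N6 and C4, and its fourth bond goes to a methylene group that is bonded to that quaternary carbon. Two of the bridges are unsaturated: N9 and N6 are joined by a double bond, and so are C4 and N7. Breaking C8-N9 and N6-C1 releases N6 and N9 as dinitrogen, `[N:6]#[N:9]`, and N9-N6 rises to a triple bond. In the ring left behind, `COC(=O)[C:8]1=[N:7][CH:4]=[CH:1]C[C@@]1(C)C=O`, C8-N7 rises to a double bond, C4-N7 drops to a single bond and C1-C4 rises to a double bond. That six-membered ring holds N7 as its one nitrogen. C8 now bears the ester group beside its double bond to N7, and C1 bears one hydrogen beside its double bond to C4.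

Electronic energies in the gas phase, barriers from the reactant at its lowest located minimum; both levels on geometries from B3LYP-D3(BJ)/def2-SVP. This step's barrier reads 7.9 kcal/mol at M06-2X/def2-TZVP and 9.4 kcal/mol at ωB97M-V/def2-TZVP, a move by +1.5 kcal/mol. Its class, 376 steps computed alike, has a median of +1.3 kcal/mol for that change, with eight of ten from +1.2 kcal/mol to +1.5 kcal/mol: this step lies at the upper edge of that span. What carries over to a next step computed alike is the barrier at M06-2X/def2-TZVP plus the class's median, with an allowance of 0.2 kcal/mol, as an estimate of the barrier at ωB97M-V/def2-TZVP: of the steps counted, eight of ten or more bear that out. This step's own barriers, 7.9 kcal/mol at M06-2X/def2-TZVP and 9.4 kcal/mol at ωB97M-V/def2-TZVP, differ by 1.5 kcal/mol; once the median is added the distance is 0.2 kcal/mol (the sum: 9.2 kcal/mol): within the allowance. This step is one of the 376 steps counted.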